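Here is the step you asked about: `[Au+:3]<-1(<-[C:6](#[C:2]1C)c1cc(cc(c1[NH2:7])C1CCN([N:5]=1)C(=O)CCc1ccccc1)OC)<-[P:4](c1ccccc1)(c1ccccc1)c1ccccc1>>[Au:3](<-[P:4](c1ccccc1)(c1ccccc1)c1ccccc1)[C:6]1c2c(c(cc(c2)OC)C2CCN(C(=O)CCc3ccccc3)[N:5]=2)[NH2+:7][C:2]=1C`. OrbMol v2 (a neural network potential) supplied both energies and geometries. Start at the far end of the drawing, at the phenyl ring. A chain of two methylene groups leads from it to a carbonyl carbon, and that carbon sits on a nitrogen of a five-membered ring. This ring holds two bonded nitrogens, and the second of them, N5, is doubly bonded to the ring carbon that joins the central benzene ring. On the benzene ring, the neighbouring carbon carries the amine N7, which bears H7 and a second hydrogen. The next carbon along carries the alkyne C6-C2, with C6 on the ring and a methyl group on C2. A methoxy group sits across the ring from the amine. Now we reach the metal: C6 and C2 together hold gold Au3 side-on. The ligands on Au3 at the start include triphenylphosphine, held through P4. The system is a singly charged cation, computed without a counterion.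

The step is the attack of an ortho heteroatom on an aryl alkyne bound to gold. As drawn, C2-N7 forms while Au3-C2 breaks. The end drawing has a new five-membered ring of N7, C2, C6 and two benzene carbons, with gold on C6 alone and N7 carrying a positive charge.

The drawing leaves the shape of the path open, so take it as questions. How far along is the attack at the top? C2-N7 moves from 2.34 Å at the top to 1.50 Å at the finish. How does gold let go of C2? Au3-C2 comes to 2.72 Å at the top, against 2.28 Å at the outset and 3.08 Å at the finish. And what happens on the carbon it keeps? Au3-C6 is 2.26 Å at the outset, 2.11 Å at the top and 2.06 Å at the finish. What does the alkyne unit do meanwhile? C6-C2 reads 1.26 Å at the top, against 1.23 Å at the outset and 1.34 Å at the finish, and the angle Au3-C6-C2 reads 105° at the top, against 75° at the outset and 129° at the finish. Does the phosphine side of gold move? Au3-P4 is 2.30 Å at the outset, 2.30 Å at the top and 2.31 Å at the finish, and at the top the angle P4-Au3-C6 is 171°, at the finish 175°. What happens to H7 along the way? The contact H7···N5 goes from 1.9 Å at the outset to 2.0 Å at the top and to 2.4 Å at the finish.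

What does the step cost in energy? OrbMol v2 was fitted to ωB97M-V/def2-TZVPD, and a small network taught at that level on like steps corrected the electronic energies. The electronic energies hold no zero-point energy. Gas-phase electronic energy is meant, counted from the first minimum. This step has an 11.5 kcal/mol barrier. The barrier is that of one initial conformer. Counted from the start, the final form is 17.9 kcal/mol lower. The finish faces a return barrier of 29.4 kcal/mol.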